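`CC(C)/[CH:8]=[S+:4]/[O-:1].CC/[CH:2]=[CH:9]/C`

Five atoms make up the ring in which the bonds change: C8, S4 and O1 from one molecule, C2 and C9 from the other. The reaction as drawn is `CC(C)/[CH:8]=[S+:4]/[O-:1].CC/[CH:2]=[CH:9]/C>>CC[C@@H:2]1[C@@H:8](C(C)C)[S:4][O:1][C@H:9]1C`. The step drawn here, read from left to right, is a 1,3-dipolar cycloaddition of a sulfine (a thiocarbonyl oxide) to an alkene.

Take the sulfine `CC(C)/[CH:8]=[S+:4]/[O-:1]`. C8 carries the isopropyl group and is drawn with a double bond to S4; S4 bears the positive formal charge and O1, attached to S4, the negative one. S4 is the middle atom of this three-atom chain, with C8 and O1 at its two ends. The alkene `CC/[CH:2]=[CH:9]/C` has C2 with an ethyl group and C9 with a methyl group, joined by the double bond. In the product `CC[C@@H:2]1[C@@H:8](C(C)C)[S:4][O:1][C@H:9]1C` the chain and the alkene are closed into a ring of five atoms, with no formal charge left: the isopropyl group stays on C8, the ethyl group on C2 and the methyl group on C9.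

Two bonds form: C8-C2 forms between the carbon end of the chain and the ethyl-bearing carbon, and O1-C9 forms between the oxygen end and the methyl-bearing carbon. C8-S4 drops to a single bond, and C2-C9 drops to a single bond. The path followed here has the endo shape, with methyl as the reference group on the alkene.

Energies and bond orders enter from here on, under two conventions. The level is B3LYP-D3(BJ)/def2-SVP in the gas phase and the energies are given in electronic energy, unless something else is named; a barrier is counted from the complex of the two partners. The bond orders are of Wiberg's kind, in the IAO basis. The path has a single stage.

Where does the transition state lie? The transition state comes at 48% of the stretch of the path in which the bonds change. The pairs to look at there are C8 with C2 and O1 with C9. At 48% of the stretch of the path in which the bonds change the electronic energy at B3LYP-D3(BJ)/def2-SVP in the gas phase is 14.4 kcal/mol above the complex of the two partners, with C8-C2 at 2.19 Å (bond order 0.40), O1-C9 at 2.27 Å (0.27).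

How high is the climb to that saddle point? The calculation gives a barrier in electronic energy above the complex of the two partners at B3LYP-D3(BJ)/def2-SVP in the gas phase that comes to 14.4 kcal/mol. Beside it stands a barrier in electronic energy above the complex of the two partners at ωB97M-V/def2-TZVP//B3LYP-D3(BJ)/def2-SVP in the gas phase that comes to 22.2 kcal/mol.

How far have the bond changes come at the transition state? Judged by how far the bond changes have come at the transition state, 35% on average (under 40% early, over 60% late), the transition state is early; the per cent of the stretch says where it lies on the way, which is another measure.

And how do C8 with C2 and O1 with C9 stand beyond the transition state? At 76% of the stretch of the path in which the bonds change the electronic energy at B3LYP-D3(BJ)/def2-SVP in the gas phase is 0.1 kcal/mol above the complex of the two partners, with C8-C2 at 1.82 Å (bond order 0.82), O1-C9 at 1.94 Å (0.64). The point at 76% of that stretch is not the path's end: its energy stands 37.5 kcal/mol above the minimum at the product end of the path. The step has a reaction energy of -37.4 kcal/mol in electronic energy between the minima at the two ends of the path at B3LYP-D3(BJ)/def2-SVP in the gas phase. Oxidised sulfur needs a larger basis than def2-SVP. B3LYP-D3(BJ)/def2-SVP puts this step's reaction energy too low: on the same geometries ωB97M-V/def2-TZVP gives -31.8 kcal/mol.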